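What does the transition state of this step look like, and how close can someone come who reasons from the structures alone?

Let us start with what the forecaster could see, and what it could not. It saw the structures, the bonds that change and what was asked, and it saw no number from the calculation. So we shall read the same drawing first. The reaction as drawn is `[N-:1]=[N+:2]=[O:8].COC(=O)[CH:3]=[C:4](C)C>>COC(=O)[C@H:3]1[O:8][N:2]=[N:1][C:4]1(C)C`. The step drawn here, read from left to right, is a 1,3-dipolar cycloaddition of nitrous oxide to an alkene. Partner A is `[N-:1]=[N+:2]=[O:8]`, which bears N1, N2 and O8, and partner B is `COC(=O)[CH:3]=[C:4](C)C`, which bears C3 and C4. In partner A the three atoms stand in a row, with N1 at one end, N2 in the middle and O8 at the other end. In partner B the double bond joins C3 and C4; C3 carries the ester group and C4 carries two methyl groups. As drawn, O8-C3 and N1-C4 form, so the two partners close into a ring of five atoms: C3, O8, N2, N1 and C4. O8-N2 and C3-C4 each drop to a single bond. The ring keeps a double bond between N1 and N2, and it keeps the ester group on C3 and both methyl groups on C4.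

Now follow the forecaster's thinking. The forecaster reasoned that N1 would carry the nucleophilic character of the dipole and that C4 would be the electrophilic site of the alkene. It reasoned that N1-C4 should therefore be the shorter of the two new bonds at the transition state. The forecaster expected the oxygen end to be the weaker nucleophile, and it expected C3 to be shielded by the ester group, so that O8-C3 should stay longer. The forecaster thought the two methyl groups on C4 would help N1 bind there and would also stretch N1-C4 slightly. The forecaster inferred a length for each of the two bonds from these effects. The forecaster argued that the dipole would have to bend considerably. It reasoned that much of the strong pi bonding would be lost before the new sigma bonds could repay it. It thought the ester and the methyl groups would offer only modest help, and it guessed a barrier above the complex on those terms. The forecaster judged that the bond lengths would lie between van der Waals contact and full bonds, and it concluded that the transition state would be central.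

Now to the calculation, one question at a time. How long are the two new bonds at the saddle point? The optimised structure has N1-C4 measuring 1.93 Å at the transition state. The forecast of 2.05 Å for N1-C4 turned out 0.12 Å too long, which counts as a hit. The bond at the oxygen end appears as O8-C3 measuring 2.08 Å. The forecast of 2.35 Å for O8-C3 turned out 0.27 Å too long. In the finished ring the same two bonds show O8-C3 measuring 1.42 Å at the product end of the path and N1-C4 measuring 1.49 Å.

How is the path itself built? The path runs in one stage. And how far have the bonds come at the saddle point? One more measure helps here: by bond order is meant the Wiberg bond order in the IAO basis, by charge the IAO charge, at B3LYP-D3(BJ)/def2-SVP. The saddle point holds N1-C4 with a bond order of 0.47 at the transition state and O8-C3 with a bond order of 0.34. Inside the two partners it holds O8-N2 with a bond order of 1.39, C3-C4 with a bond order of 1.36 and N1-N2 with a bond order of 2.05. Set against the two ends of the path, O8-C3 stands at 36% of its change in bond order, and N1-C4 stands at 50% of its change in bond order. The two forming bonds have made 43% of their change in bond order on average. The step has a synchronicity of 0.84 at the transition state. The blind forecast that the transition state would be central holds: the transition state is central.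

What remains is the energy. Energies are given in electronic energy at ωB97M-V/def2-TZVP//B3LYP-D3(BJ)/def2-SVP in the gas phase and a barrier is counted from the complex of the two partners, unless something else is named. What does it cost to bring the partners into the shape they have at the saddle point? The electronic distortion energy of partner B at B3LYP-D3(BJ)/def2-SVP in the gas phase, 12.5 kcal/mol, is smaller than that of partner A, 37.4 kcal/mol. Set against those two costs stands an electronic interaction energy of -22.6 kcal/mol between the two distorted partners at the transition state at B3LYP-D3(BJ)/def2-SVP in the gas phase. The 37.4 kcal/mol of electronic energy to distort partner A, the 12.5 kcal/mol of electronic energy to distort partner B and the electronic interaction energy of -22.6 kcal/mol between them add up to the barrier of 27.3 kcal/mol in electronic energy above the separated molecules at B3LYP-D3(BJ)/def2-SVP in the gas phase. How does the whole step come out? Across the step the calculation reports a reaction energy that comes to -4.6 kcal/mol between the minima at the two ends of the path, in electronic energy at ωB97M-V/def2-TZVP//B3LYP-D3(BJ)/def2-SVP in the gas phase. And the height of the climb from the complex? The top of the path stands at a 35.9 kcal/mol barrier above the complex of the two partners, in electronic energy at ωB97M-V/def2-TZVP//B3LYP-D3(BJ)/def2-SVP in the gas phase. The blind forecast of 27.0 kcal/mol for the barrier in electronic energy above the complex of the two partners at ωB97M-V/def2-TZVP//B3LYP-D3(BJ)/def2-SVP in the gas phase turned out 8.9 kcal/mol too low.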